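What sits on the reacting atoms? The drawing is the place to start: `C/[CH:8]=[CH:4]/COC/[CH:5]=[C:6](\C(F)(F)F)[CH:7]=[CH2:3]>>C[C@@H:8]1[CH2:3][CH:7]=[C:6](C(F)(F)F)[C@@H:5]2COC[C@H:4]21`. C8 carries a methyl group, C6 carries the trifluoromethyl group, and C3 is a bare methylene end. C4 and C5 each hold one end of the tether, a methylene, an ether oxygen and a methylene. As drawn, from left to right, this step is an intramolecular Diels-Alder reaction. C3, C7, C6 and C5 make up the diene. The new bonds are C3-C8 and C5-C4. C3-C7, C6-C5 and C8-C4 each drop to a single bond, and C7-C6 rises to a double bond. The product is a six-membered carbon ring fused to a five-membered ring that holds the oxygen.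

What would one guess from this alone? The forecaster reasoned that the trifluoromethyl group withdrew electron density from the diene. It reasoned that the methyl group gave only a weak push, so that no strong polarization would lower the barrier. The forecaster expected the tether to drive the reaction through proximity. The forecaster thought the short tether and the trifluoromethyl group would make the transition state harder to reach. The forecaster reasoned that two sigma bonds would replace two pi bonds, and that the fused framework would hold back part of the gain.

How high is the saddle point, then, and high in which sense? What follows is electronic energy at ωB97M-V/def2-TZVP on geometries from B3LYP-D3(BJ)/def2-SVP in the gas phase wherever nothing else is named, with each barrier counted from the reactant at its lowest located minimum. The calculation gives a barrier in electronic energy above the reactant at its lowest located minimum at ωB97M-V/def2-TZVP//B3LYP-D3(BJ)/def2-SVP in the gas phase that comes to 23.0 kcal/mol. The blind forecast of 29.0 kcal/mol for the barrier in electronic energy above the reactant at its lowest located minimum at ωB97M-V/def2-TZVP//B3LYP-D3(BJ)/def2-SVP in the gas phase lies 6.0 kcal/mol over the calculated value.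

That is one kind of energy among several. What do the others say? With zero-point energy, the step has a barrier in electronic energy with zero-point energy above the reactant at its lowest located minimum at ωB97M-V/def2-TZVP//B3LYP-D3(BJ)/def2-SVP in the gas phase that comes to 23.7 kcal/mol. As enthalpy, the climb stands at a barrier in enthalpy above the reactant at its lowest located minimum at ωB97M-V/def2-TZVP//B3LYP-D3(BJ)/def2-SVP in the gas phase that comes to 22.5 kcal/mol. Free energy brings a barrier in free energy (harmonic, 1 atm) above the reactant at its lowest located minimum at ωB97M-V/def2-TZVP//B3LYP-D3(BJ)/def2-SVP in the gas phase that comes to 26.7 kcal/mol. Treating the low modes differently leaves a barrier in free energy (low modes after Grimme, 1 atm) above the reactant at its lowest located minimum at ωB97M-V/def2-TZVP//B3LYP-D3(BJ)/def2-SVP in the gas phase that comes to 25.6 kcal/mol.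

A free energy also needs a standard state, the reference pressure or concentration to which it refers. At the other reference, the harmonic treatment has a barrier in free energy (harmonic, 1 M) above the reactant at its lowest located minimum at ωB97M-V/def2-TZVP//B3LYP-D3(BJ)/def2-SVP in the gas phase that comes to 26.7 kcal/mol. The low-mode treatment there has a barrier in free energy (low modes after Grimme, 1 M) above the reactant at its lowest located minimum at ωB97M-V/def2-TZVP//B3LYP-D3(BJ)/def2-SVP in the gas phase that comes to 25.6 kcal/mol.

Counted from where, though? The path itself starts from a minimum of its own on the reactant side. From there the step has a barrier in electronic energy above the minimum at the reactant end of the path at ωB97M-V/def2-TZVP//B3LYP-D3(BJ)/def2-SVP in the gas phase that comes to 22.3 kcal/mol.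

Where does the step lead? The step shows a reaction energy of -42.8 kcal/mol in electronic energy between the separate, relaxed molecules of the two sides at ωB97M-V/def2-TZVP//B3LYP-D3(BJ)/def2-SVP in the gas phase. The blind forecast of -31.0 kcal/mol for the reaction energy in electronic energy between the separate, relaxed molecules of the two sides at ωB97M-V/def2-TZVP//B3LYP-D3(BJ)/def2-SVP in the gas phase lies 11.8 kcal/mol over the calculated value. The path shows a reaction energy of -43.5 kcal/mol in electronic energy between the minima at the two ends of the path at ωB97M-V/def2-TZVP//B3LYP-D3(BJ)/def2-SVP in the gas phase. The same path shows a reaction energy of -40.0 kcal/mol in electronic energy between the minima at the two ends of the path at B3LYP-D3(BJ)/def2-SVP in the gas phase.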